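Student: Which bonds have to be made and broken in `C/[C:8](O)=[C:6](\O)[C:1](N)=[O:4]>>C[C:8]1(O)[O:4][C:1](N)=[C:6]1O`, how far does the barrier of this step move between two kinds of calculation, and what should I allow for on a next step of its class?

Tutor: The steps of one class all share one pattern of changing bonds between the same elements; in this step a carbon-oxygen bond forms, a carbon-carbon single bond becomes a double bond, a carbon-carbon double bond becomes a single bond and a carbon-oxygen double bond becomes a single bond; the members are steps that start from one molecule, taken from a public data set and computed anew. The class takes in which changing bonds share an atom and leaves out all else in a structure; in size the members go up to 9 non-hydrogen atoms. Start with the bond to be made: C8-O4 forms, between a carbon of the double bond and the oxygen of the amide. None of the four changing bonds breaks outright. C6-C8 drops to a single bond, C6-C1 rises to a double bond, and C1-O4 drops to a single bond. The reactant is an open-chain amide with a chain of four carbons. C1 is the amide carbon, bearing an amino group and the doubly bonded O4, and it is joined to C6. C6 carries a hydroxyl group and stands in the double bond to C8. C8 carries a hydroxyl group and a methyl group. At the saddle point the reacting atoms C8, C6, C1 and O4 form a ring of four atoms. The product, an oxete, is a four-membered ring as drawn. In it C8 is a saturated carbon bearing hydroxyl, methyl, O4 and C6; O4 is a ring ether oxygen; C1 bears the amino group and C6 the hydroxyl group, and these two carbons share the ring's double bond. The geometries come from B3LYP-D3(BJ)/def2-SVP; the barriers, electronic energies in the gas phase, count from the minimum at the reactant end of the path. At B3LYP-D3(BJ)/def2-SVP this step's barrier is 53.8 kcal/mol, at ωB97M-V/def2-TZVP 52.2 kcal/mol: a move by -1.6 kcal/mol. Among the 123 steps of its class computed alike the median move is -2.1 kcal/mol; between -4.3 kcal/mol and -0.6 kcal/mol lie eight of ten: this step lies inside that span. The class's median move, -2.1 kcal/mol, is smaller than the allowance, so it is the allowance that counts; for a next step of this class computed alike, add the class's median to its barrier at B3LYP-D3(BJ)/def2-SVP and allow 2.2 kcal/mol either way for the barrier at ωB97M-V/def2-TZVP: in the class itself that held for eight of ten or more of the steps. This step's own barriers, 53.8 kcal/mol at B3LYP-D3(BJ)/def2-SVP and 52.2 kcal/mol at ωB97M-V/def2-TZVP, differ by 1.6 kcal/mol; the sum with the median, 51.7 kcal/mol, is 0.5 kcal/mol off, within the allowance. This step is itself among the 123 steps counted.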